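`C=C[N:6]=[N+:7]=[N-:9].FC(F)(F)C[C:3]#[CH:2]>>C=C[n:6]1[n:7][n:9][cH:2][c:3]1CC(F)(F)F`

`C=C[N:6]=[N+:7]=[N-:9].CC(C)OC[C:3]#[CH:2]>>C=C[n:6]1[n:7][n:9][cH:2][c:3]1COC(C)C`

The pair shown is made of two reactions of a single class: from left to right as drawn, a 1,3-dipolar cycloaddition of an azide to an alkyne each time.

The one change between the two reactions is the group on the methylene carbon of the alkyne: a trifluoromethyl group in the trifluoromethyl member, and an isopropoxy group, joined through its oxygen, in the isopropoxy member. In both members the left-hand side holds two separate molecules: the same azide, with a vinyl group on N6, and a terminal alkyne whose C2 bears hydrogen and whose C3 bears the methylene carbon. The right-hand side of each member is one molecule, a triazole with a five-membered ring. The bonds present on the right-hand side alone are N6-C3 and N9-C2, and they close the ring through N7. Gone from the left-hand side are the triple bond between C3 and C2 and the open azide chain with its formal charges on N7 and N9. On both sides the methylene carbon lies between the changed group and C3, so the group stands one carbon away from C3: on the left-hand side C3 is an end of the triple bond, and on the right-hand side it is the ring carbon bonded to N6.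

The four numbers rest on the structures optimised at B3LYP-D3(BJ)/def2-SVP, on which the harmonic frequencies are computed at the same level; reaction energies are ranked with their signs, the more negative being the lower, and not ranked at 1.0 kcal/mol or less apart; right-hand side less left-hand side, taken between the separate, relaxed molecules of the two sides: that is either member's reaction energy; the reaction energies compared come from the single level B3LYP-D3(BJ)/def2-SVP, for the gas phase; the conditions behind a free energy are an ideal gas at 1 atm for each molecule, and 298.15 K; where two molecules become one, the free motion of two is traded for vibration in one, and the entropy so lost puts the reaction energy in free energy above the electronic one.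

The trifluoromethyl member's reaction energy in electronic energy amounts to -72.3 kcal/mol, the isopropoxy member's to -75.1 kcal/mol; the difference comes to 2.8 kcal/mol, and the lower value belongs to the isopropoxy member.

In free energy, -54.1 kcal/mol is computed as the reaction energy of the trifluoromethyl member, -56.0 kcal/mol as that of the isopropoxy member; the difference comes to 1.9 kcal/mol, and the lower value belongs to the isopropoxy member.

Subtracting the trifluoromethyl member's reaction energy from the isopropoxy member's gives the energy of a formal exchange: the isopropoxy member's reaction forwards, the trifluoromethyl member's backwards.

On going from electronic energy to free energy the reaction energy of the trifluoromethyl member shifts by +18.2 kcal/mol, the one of the isopropoxy member by +19.1 kcal/mol; that takes the difference from -2.8 kcal/mol to -1.9 kcal/mol: a change of 0.9 kcal/mol.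

For this class the count runs over 420 pairs, which draw on 327 reactions: signs aside, the median is 18.2 kcal/mol for a reaction energy's shift and 0.4 kcal/mol for a difference's change, and 0.8 kcal/mol bounds the change in eight pairs out of ten; a lower member can be named in electronic energy in 264 pairs: in free energy the same member is lower in 225, the other in none, and the call is too close in 39; that count includes this pair.

For a pair of the class that was not counted, the difference in free energy can be put equal to the one in electronic energy, a rule that is off by 0.8 kcal/mol or less eight times out of ten; in 225 of the 264 ranked pairs the lower member stays the same; one reaction energy alone shifts by 18.2 kcal/mol in the median, at least double the 0.4 kcal/mol of a difference; agreement between the two settings is counted; the accuracy of the harmonic treatment is a separate matter.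

Carried over unchanged, this pair's difference would be off by 0.9 kcal/mol, outside the 0.8 kcal/mol allowed; the isopropoxy member stays the lower member, in electronic energy and in free energy.

How often such an estimate holds was counted on some computed cases of the class; for further cases it may hold less often.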